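Which bonds are made and which are lost as the two molecules on the left of `C[C:3](C)=[S+:7][O-:4].C[C:8]#[C:2]c1cccc(C#N)c1>>C[C:3]1(C)[S:7][O:4][C:2](c2cccc(C#N)c2)=[C:8]1C` become the ring on the right, and where does this step stand in its class?

In `C[C:3](C)=[S+:7][O-:4]`, C3 carries two methyl groups and a double bond to S7; S7 bears a formal positive charge and is bonded to O4, which bears a formal negative charge. In `C[C:8]#[C:2]c1cccc(C#N)c1`, C8 and C2 are the two ends of a triple bond: C8 carries a methyl group, and C2 carries a phenyl ring with a cyano group in the meta position. The step drawn here, read from left to right, is a 1,3-dipolar cycloaddition of a sulfine (a thiocarbonyl oxide) to an alkyne.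

The sulfine supplies the chain C3, S7, O4, and the alkyne supplies C8 and C2. On the right stands one molecule, `C[C:8]1=[C:2](c2cccc(C#N)c2)[O:4][S:7][C:3]1(C)C`, a neutral five-membered ring of three carbons, one sulfur and one oxygen. Two bonds form: C3-C8 joins the dimethyl carbon to the methyl-bearing alkyne carbon, and O4-C2 joins the oxygen to the aryl-bearing alkyne carbon. C3-S7 drops to a single bond. C8-C2, triple on the left, is drawn double on the right, and these two atoms are the alkene carbons of the ring. C3 now has four single bonds, to its two methyl groups, to S7 and to C8. C2 bears O4 and the aryl ring. The formal charges on S7 and O4 are gone.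

The energies are electronic, in the gas phase; both levels are run on one set of geometries, from B3LYP-D3(BJ)/def2-SVP; each reaction energy is taken between the separate, relaxed molecules of the two sides. From B3LYP/def2-SVP to B3LYP-D3(BJ)/def2-SVP this step's reaction energy goes from -44.4 kcal/mol to -54.6 kcal/mol; the shift is -10.2 kcal/mol. Over 679 counted steps of this class, the shift has a median of -8.7 kcal/mol, eight of ten from -10.6 kcal/mol to -6.5 kcal/mol; this step, one of those counted, lies inside that span. Given a further step of the class, take 8.7 kcal/mol off the value at B3LYP/def2-SVP, and the result estimates its reaction energy at B3LYP-D3(BJ)/def2-SVP, allowing 2.2 kcal/mol, that span's farthest reach from its median; the margin tells how well the one level can stand in for the other in this class, not how accurate either is. For this step the rule yields -44.4 kcal/mol less 8.7 kcal/mol, that is -53.1 kcal/mol; the value computed at B3LYP-D3(BJ)/def2-SVP is -54.6 kcal/mol, 1.5 kcal/mol away, inside the margin. The def2-SVP basis is too small for the bonds of oxidised sulfur. This step's reaction energy is better taken from ωB97M-V/def2-TZVP, which on the same geometries gives -45.1 kcal/mol.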